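`FC(F)(F)[C:2]#[N+:4][O-:8].C1CC[C:9](=[O:7])C1`

Notes to self, one saddle point across several levels. A trifluoromethyl group sits directly on C2, and C2 is triple-bonded to N4. N4 carries the formal plus charge and is bonded to O8, which carries the formal minus charge. In the other molecule, C9 is a carbonyl carbon, double-bonded to O7, and it stands between two methylene groups of a ring of five carbons. O7 has nothing else on it. The step as drawn: `FC(F)(F)[C:2]#[N+:4][O-:8].C1CC[C:9](=[O:7])C1>>FC(F)(F)[C:2]1=[N:4][O:8][C:9]2(CCCC2)[O:7]1`. Two bonds form, C2-O7 and O8-C9. O7-C9 drops to a single bond, and C2-N4 is drawn double on the product side. The drawn product has a new five-membered ring of C2, N4, O8, C9 and O7, and C9 belongs to both rings.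

The step drawn here, read from left to right, is a 1,3-dipolar cycloaddition of a nitrile oxide to a carbonyl group.

The saddle point and the minima on both sides were optimised at B3LYP-D3(BJ)/def2-SVP, and every other level here is a single point on those geometries. At the saddle point the reacting atoms form a five-membered ring. How high is the barrier on these structures? What happens to that number when the same structures go to other levels? And what becomes of the reaction energy?

An energy needs its convention stated, so here it is. The level is B3LYP-D3(BJ)/def2-SVP in the gas phase, the energies are given in electronic energy and a barrier is counted from the separated molecules, unless something else is named.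

Shifts go down here one level at a time. Going from B3LYP-D3(BJ)/def2-SVP to B3LYP/6-31G(d)//B3LYP-D3(BJ)/def2-SVP, in electronic energy in the gas phase, raises the barrier, counted from the separated molecules, by 3.9 kcal/mol. Next, going from B3LYP-D3(BJ)/def2-SVP to PBE0-D3(BJ)/def2-SVP//B3LYP-D3(BJ)/def2-SVP, in electronic energy in the gas phase, moves the barrier, counted from the separated molecules, by 0.9 kcal/mol: the two values count as about the same. Moving on to the third single point, going from B3LYP-D3(BJ)/def2-SVP to M06-2X/6-311+G(d,p)//B3LYP-D3(BJ)/def2-SVP, in electronic energy in the gas phase, raises the barrier, counted from the separated molecules, by 3.7 kcal/mol. For the final one, going from B3LYP-D3(BJ)/def2-SVP to M06-2X/def2-TZVP//B3LYP-D3(BJ)/def2-SVP, in electronic energy in the gas phase, raises the barrier, counted from the separated molecules, by 5.6 kcal/mol.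

Now the barriers themselves, starting from the geometry's own level and then in the same order. The climb to this saddle point comes out as an 11.7 kcal/mol barrier above the separated molecules, in electronic energy at B3LYP-D3(BJ)/def2-SVP in the gas phase. The first single point gives a 15.6 kcal/mol barrier above the separated molecules, in electronic energy at B3LYP/6-31G(d)//B3LYP-D3(BJ)/def2-SVP in the gas phase. Next comes a 12.6 kcal/mol barrier above the separated molecules, in electronic energy at PBE0-D3(BJ)/def2-SVP//B3LYP-D3(BJ)/def2-SVP in the gas phase. The third single point carries a 15.4 kcal/mol barrier above the separated molecules, in electronic energy at M06-2X/6-311+G(d,p)//B3LYP-D3(BJ)/def2-SVP in the gas phase. The final one carries a 17.3 kcal/mol barrier above the separated molecules, in electronic energy at M06-2X/def2-TZVP//B3LYP-D3(BJ)/def2-SVP in the gas phase.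

That leaves the two ends of the step, the separate starting molecules and the product with its new ring. What separates them at each level? The step has a -33.1 kcal/mol reaction energy between the separate, relaxed molecules of the two sides, in electronic energy at B3LYP-D3(BJ)/def2-SVP in the gas phase. The first single point gives a -31.6 kcal/mol reaction energy between the separate, relaxed molecules of the two sides, in electronic energy at B3LYP/6-31G(d)//B3LYP-D3(BJ)/def2-SVP in the gas phase. Next comes a -38.5 kcal/mol reaction energy between the separate, relaxed molecules of the two sides, in electronic energy at PBE0-D3(BJ)/def2-SVP//B3LYP-D3(BJ)/def2-SVP in the gas phase. The third single point carries a -40.9 kcal/mol reaction energy between the separate, relaxed molecules of the two sides, in electronic energy at M06-2X/6-311+G(d,p)//B3LYP-D3(BJ)/def2-SVP in the gas phase. The final entry in these notes is a -39.5 kcal/mol reaction energy between the separate, relaxed molecules of the two sides, in electronic energy at M06-2X/def2-TZVP//B3LYP-D3(BJ)/def2-SVP in the gas phase.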